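What can be read off the drawing before any number is asked for? The reactant is `[H]/N=C/C(=C)C(C)(O)C=C`, with labels `[H]/[N:2]=[CH:6]/C(=C)[C:5](C)([OH:7])[CH:3]=C`. C5 is a carbinol carbon. It bears a methyl group, the hydroxyl group made of O7 and H7, the vinyl group that starts at C3, and the carbon that carries the other terminal methylene. That same methylene-bearing carbon is joined to the imine carbon C6, whose partner is N2. The product is `C=[CH:3][CH:6]([NH2:2])C(=C)[C:5](C)=[O:7]`. Comparing the two drawings, C6-C3 forms and N2-H7 forms. C5-C3 breaks and O7-H7 breaks. C5-O7 rises to a double bond, and C6-N2 drops to a single bond. So a vinyl group changes its carbon and a proton changes its heteroatom, and the reacting atoms form a ring of six atoms at the transition state.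

What would one expect from this alone? The forecaster reasoned that the proton could travel round the loop with no free ionic intermediate, so that a single saddle point should suffice. It thought that a carbon bridging between its old and its new partner, with the proton in flight, should cost energy but should stay short of an extreme barrier. On timing, the forecaster expected the heavy atoms to move before the proton. It reasoned that the bond from C5 to the vinyl carbon would stretch as the carbonyl forms, and that the proton would finish its hop only afterwards, since nitrogen should turn basic once C6 pyramidalises. The forecaster pictured a path in two stages over one saddle. It judged that breaking and making would balance at the saddle, so that the transition state should be central.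

Before anything can be checked, two conventions have to be known. For the energies, energies are given in electronic energy at B3LYP-D3(BJ)/def2-SVP in the gas phase, unless something else is named, and a barrier is counted from the minimum at the reactant end of the path. For the bonds, by bond order is meant the Wiberg bond order in the IAO basis, by charge the IAO charge.

Where do the four atom pairs stand at the start of the stretch? The pair to watch is the proton between its two heteroatoms: 2% into the stretch of the path in which the bonds change, the electronic energy at B3LYP-D3(BJ)/def2-SVP in the gas phase stands at 15.0 kcal/mol above the minimum at the reactant end of the path; C6-C3 is 2.62 Å long (bond order 0.02), N2-H7 is 1.68 Å long (0.15), C5-C3 is 1.63 Å long (0.90), O7-H7 is 0.99 Å long (0.73).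

Where is the top, and how high is it? On its place, the transition state comes at 45% of the stretch of the path in which the bonds change. The climb comes out as a 55.9 kcal/mol barrier in electronic energy above the minimum at the reactant end of the path at B3LYP-D3(BJ)/def2-SVP in the gas phase. On the same geometries a second method yields a 63.3 kcal/mol barrier in electronic energy above the minimum at the reactant end of the path at ωB97M-V/def2-TZVP//B3LYP-D3(BJ)/def2-SVP in the gas phase. On the height: the blind forecast of 33.0 kcal/mol for the barrier in electronic energy above the minimum at the reactant end of the path at B3LYP-D3(BJ)/def2-SVP in the gas phase came out 22.9 kcal/mol too low. As to where the saddle sits among the bond changes, the blind forecast that the transition state would be central holds: judged by how far the bond changes have come, the transition state is central.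

Which of the four bonds is still unfinished beyond the top? The place to look is the vinyl carbon between C5 and C6: 77% into the stretch of the path in which the bonds change, the electronic energy at B3LYP-D3(BJ)/def2-SVP in the gas phase stands at 37.0 kcal/mol above the minimum at the reactant end of the path; C6-C3 is 2.00 Å long (bond order 0.66), N2-H7 is 1.01 Å long (0.84), C5-C3 is 2.39 Å long (0.07), O7-H7 is 1.83 Å long (0.06).

What can be said about sequence? For the proton, along the path O7-H7 and N2-H7 change together. For the two carbon-carbon bonds, along the path C6-C3 lags behind C5-C3. The midpoints can be placed side by side: C5-C3 is half changed at 39% of the stretch of the path in which the bonds change, and N2-H7 is half changed at 33% of that stretch. The blind forecast that C5-C3 would change before N2-H7 along the path has the numbers leaning against it: they put N2-H7 ahead, though not by enough on every measure for a firm call. Concerning the number of stages, the forecast that the path would run in two stages does not hold: along the path the bonds change in one stage.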